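Read the step as drawn, `C/[N+:3]([CH2-:7])=[CH:9]/[C:2](C)=O.C[Se][CH:5]=[CH2:4]>>C[Se][C@@H:5]1[CH2:7][N:3](C)[C@@H:9]([C:2](C)=O)[CH2:4]1`, and the groups at the reacting atoms can be named one by one. The left partner is the ylide `[CH2-:7]/[N+:3](C)=[CH:9]\[C:2](C)=O`, whose reacting chain runs C7, N3, C9. C7 is a bare methylene end with a negative formal charge. N3 bears a positive formal charge and a methyl group. C9 is double-bonded to N3 and holds one hydrogen and an acetyl group, attached through its carbonyl carbon C2, which in turn carries the carbonyl oxygen and a methyl group.

What does the other partner bring? It is `[CH2:4]=[CH:5][Se]C`, methyl vinyl selenide. C5 holds one hydrogen and a selenium atom that bears a methyl group. C4 is a bare methylene end, double-bonded to C5. Of the four carbons that react, C7, C9, C4 and C5, two carry a group beyond hydrogen: C9 the acetyl group and C5 the methylselanyl group.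

As drawn, from left to right, this step is a 1,3-dipolar cycloaddition of an azomethine ylide to an alkene.

Which atoms are joined? Two bonds form. C9-C4 links the acetyl-bearing carbon of the ylide to the methylene end of the alkene. C7-C5 links the methylene end of the ylide to the selenium-bearing carbon. C4-C5 and N3-C9 each drop to a single bond. Nothing is lost from either partner: every heavy atom of both stays in the product.

What does the product look like? It is the single molecule `C[Se][C@H:5]1[CH2:4][C@H:9]([C:2](C)=O)[N:3](C)[CH2:7]1`, with a ring of five atoms, C5, C7, N3, C9 and C4. The formal charges of the ylide are gone, and N3 is a neutral ring nitrogen that keeps its methyl group. The acetyl group stays on C9 and the methylselanyl group on C5. C4 stands between those two carbons, and C7 between C5 and N3. C5 and C9 are drawn as stereocentres.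

What shape does the step pass through? Its transition state is endo, with the acetyl carbonyl group s-cis to the N3-C9 double bond.

How far a bond has come means the share that it has made of its change in Wiberg bond order between the path's two ends; energies are electronic, at B3LYP-D3(BJ)/def2-SVP, in the gas phase, counted from the complex of the two partners. This step's barrier is 5.9 kcal/mol and its reaction energy -39.3 kcal/mol. At the saddle point C9-C4 measures 2.42 Å (bond order 0.27) and C7-C5 measures 2.28 Å (bond order 0.34).

29%: so far, on the mean, the two forming bonds have come at the saddle point; over 258 steps of the class, computed alike, the median is 27%, and the middle eight tenths run from 20% to 30%: this step lies at the upper edge of that span, within a point of its end. These steps split at their median reaction energy, -43.0 kcal/mol: the more downhill half has its saddle points at a median of 26%, the other half at 27%: within a point of each other: in this class the two halves do not part; this step is of the less downhill half. Its class beside two others computed alike, in the order of their median reaction energies; each gives that median and the median of how far the bonds have come at the saddle points: this step's own class, 258 steps: -43.0 kcal/mol, 27%; 251 steps of the kind a [2+2] cycloaddition of two ketenes to a 4-alkylidene beta-lactone (the diketene type): -30.8 kcal/mol, 33%; 508 steps of the kind a [1,5]-sigmatropic hydrogen shift: -3.4 kcal/mol, 49%. Within 7 points of the median of this step's class: there lie eight of ten or more of its steps, and so much a next step of the class has to allow for.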